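`C[c:1]1[n:4][n:9][cH:6][n:7][n:3]1.C[Si](C)(C)[C:2]#[CH:10]`

C1 in `C[c:1]1[n:4][n:9][cH:6][n:7][n:3]1` carries a methyl group, and C6, across the same ring, carries a hydrogen. Each of these carbons has two ring nitrogens beside it: N3 and N4 flank C1, while N7 and N9 flank C6. In `[CH:10]#[C:2][Si](C)(C)C`, C2 carries the trimethylsilyl group and C10 carries a hydrogen. Which of these atoms meet? The drawing settles that much: `C[c:1]1[n:4][n:9][cH:6][n:7][n:3]1.C[Si](C)(C)[C:2]#[CH:10]>>C[Si](C)(C)[C:2]1=[CH:10][C@:1]2(C)[N:4]=[N:9][C@H:6]1[N:7]=[N:3]2`. C1-C10 and C6-C2 are the two new bonds. On the product side, N3-N7, N4-N9 and C10-C2 are all drawn double.

The step drawn here, read from left to right, is a Diels-Alder reaction of an azine with an alkyne.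

The rest is expectation, and it deserves scrutiny. The forecaster reasoned that no bond would break in this step, so the path should have a single saddle and run in one stage. The forecaster expected C6-C2 to be further along than C1-C10 because C6 should be the more electrophilic and more open end. The forecaster reasoned that the methyl group on C1 would hold C1-C10 back. The forecaster judged the height of the barrier from the unactivated silyl alkyne and the single methyl group on the ring. It pictured the forming bonds as partly made at the saddle, and it concluded that the saddle should lie centrally.

Each of these claims needs testing against numbers. The level is B3LYP-D3(BJ)/def2-SVP in the gas phase, the energies are given in electronic energy and a barrier is counted from the complex of the two partners, unless something else is named. The bond orders are of Wiberg's kind, in the IAO basis.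

What do C1-C10 and C6-C2 measure on the way up? 44% into the stretch of the path in which the bonds change, the electronic energy at B3LYP-D3(BJ)/def2-SVP in the gas phase stands at 17.5 kcal/mol above the complex of the two partners; C1-C10 is 2.14 Å long (bond order 0.34), C6-C2 is 2.21 Å long (0.31).

Where does the transition state lie? The transition state lies at 44% of the stretch of the path in which the bonds change. The blind forecast that the transition state would be central does not hold: judged by how far the bond changes have come at the transition state, 32% on average (under 40% early, over 60% late), the transition state is early; the per cent of the stretch says where it lies on the way, which is another measure.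

Does the path break into parts? As for its shape, the blind forecast that the path would run in one stage holds: the path has a single stage.

How high is the barrier? The calculation gives a 19.4 kcal/mol barrier in electronic energy above the complex of the two partners at ωB97M-V/def2-TZVP//B3LYP-D3(BJ)/def2-SVP in the gas phase, and on the path itself it comes to a 17.5 kcal/mol barrier in electronic energy above the complex of the two partners at B3LYP-D3(BJ)/def2-SVP in the gas phase. The blind forecast of 22.0 kcal/mol for the barrier in electronic energy above the complex of the two partners at B3LYP-D3(BJ)/def2-SVP in the gas phase was 4.5 kcal/mol too high.

Do C1-C10 and C6-C2 move in step? At the transition state, C1-C10 and C6-C2 are about equally far along. C1-C10 reaches half of its change at 55% of the stretch of the path in which the bonds change, and C6-C2 reaches half of its change at 59% of that stretch. Concerning the sequence, the blind forecast that C6-C2 would change before C1-C10 along the path stays open: the calculation does not settle it.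

What do C1-C10 and C6-C2 measure on the way down? 97% into the stretch of the path in which the bonds change, the electronic energy at B3LYP-D3(BJ)/def2-SVP in the gas phase stands at 22.0 kcal/mol below the complex of the two partners; C1-C10 is 1.56 Å long (bond order 0.96), C6-C2 is 1.60 Å long (0.94).

At 97% of that stretch the path is not yet at its end: the energy there lies 8.0 kcal/mol above the minimum at the product end of the path. The step as a whole has a -30.0 kcal/mol reaction energy in electronic energy between the minima at the two ends of the path at B3LYP-D3(BJ)/def2-SVP in the gas phase.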